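The reaction as drawn is `CNc1nc(=O)c2c(ncn2[C@@H]2O[C@H]([CH2:2]O)[C@@H](O)[C@H]2O)c(=O)[nH]1.O=C1c2ccccc2C(=O)[N:8]1[O:6]>>CNc1nc(=O)c2c(ncn2[C@@H]2O[C@H]([CH:2]O)[C@@H](O)[C@H]2O)c(=O)[nH]1.O=C1c2ccccc2C(=O)[N:8]1[OH:6]`. The substrate carries a five-membered sugar ring with one ring oxygen and two ring hydroxyl groups, joined through a ring nitrogen to a fused bicyclic base with a methylamino group. A hydroxymethyl side chain stands on the sugar ring. C2 is the carbon of that side chain, and it bears a hydroxyl oxygen and H2. The phthalimide oxyl is a five-membered imide ring with two carbonyl groups, fused to a benzene ring. Its nitrogen N8 carries the radical oxygen O6. On the right of the drawing, the former H2 sits on O6: the C2-H2 bond breaks and the H2-O6 bond forms. The reaction is a hydrogen atom transfer to the phthalimide N-oxyl radical.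

The forecaster was shown the drawings, the changing bonds, the method and what was asked, and no number. The forecaster reasoned that the hydroxyl oxygen on C2 would weaken the C2-H2 bond by donating a lone pair into the developing radical centre. It reasoned that the electrophilic oxyl would suit an electron-rich carbon-hydrogen bond next to oxygen, and that polar effects would help at the saddle point. The forecaster expected the two partners to be bound to each other in the gas phase, through the sugar hydroxyl groups and the imide carbonyl groups or the oxyl oxygen. It reasoned that part of this binding would have to be given up at the saddle point. It expected a transition state with H2 past the midpoint towards O6. The C2-H2 bond should be stretched there, and the H2-O6 bond should be longer than a normal oxygen-hydrogen bond.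

In what follows, gas-phase electronic energy is meant, counted from the complex of the two partners. A neural network potential named OrbMol v2 yielded both energies and geometries. The potential was fitted to ωB97M-V/def2-TZVPD. Each electronic energy includes a correction from a small network taught on related steps at the potential's target DFT level. For the energy of the step, the calculation places an energy of reaction of 6.3 kcal/mol, between the path's two minima, where the products lie together as one complex. The step carries a 25.5 kcal/mol barrier; the blind forecast of 15.0 kcal/mol for the barrier lay 10.5 kcal/mol too low. One arrangement and conformer of the partners was followed, and a lower one may exist.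

Within the oxyl, the optimised structures have an N8-O6 length of 1.25 Å at the start of the path, N8-O6 measuring 1.32 Å in the transition state and N8-O6 measuring 1.36 Å at the product end. For the bond that breaks, the computed structures give C2-H2 at 1.09 Å at the reactant end and C2-H2 measuring 1.32 Å at the transition state. The forecast of 1.31 Å for C2-H2 proved 0.01 Å too short. The forming bond appears with H2-O6 of length 0.98 Å at the path's end and H2-O6 measuring 1.24 Å in the transition structure; the forecast of 1.19 Å for H2-O6 was 0.05 Å too short. The electronic energies hold no zero-point energy, while a hydrogen moves in this step. The drawing leaves out a hydrogen bond from a hydroxyl hydrogen that stays on its atom to a carbonyl oxygen (two bonds from N8), present at all three points. A hydrogen bond that is not drawn joins the former H2 to a bridging oxygen at the end.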